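`C/[N+:8]([CH2-:1])=[CH:2]\C#N.C[CH:7]=[CH2:3]>>C[N:8]1[CH2:1][CH2:3][C@H:7](C)[C@@H:2]1C#N`

`C/[N+:8]([CH2-:1])=[CH:2]\C#N.COC(=O)[CH:7]=[CH2:3]>>COC(=O)[C@@H:7]1[C@H:2](C#N)[N:8](C)[CH2:1][CH2:3]1`

The two reactions shown share their class: either one, taken from left to right as drawn, is a 1,3-dipolar cycloaddition of an azomethine ylide to an alkene.

The methyl member and the methoxycarbonyl member share their azomethine ylide on the left-hand side: N8 carries a methyl group and the positive charge, C1 is a methylene end with the negative charge, and C2 carries a cyano group and is drawn double-bonded to N8. The second molecule on the left is in each case an alkene, with its double bond between C7 and the terminal methylene carbon C3. The right-hand side is one neutral molecule with a five-membered ring, running N8, C1, C3, C7, C2 and back to N8. Two new bonds join the partners: C2-C7 forms and C1-C3 forms, and these close the ring. C7-C3 drops to a single bond. The double bond between N8 and C2 is drawn single on the right, and the charges on N8 and C1 are gone. No bond breaks. The one changed group stands on C7, directly on an atom whose bonds change. In the methyl member it is a methyl group, in the methoxycarbonyl member a methoxycarbonyl group. On the left it sits on the alkene carbon, and on the right on the ring carbon bonded to C2 and C3.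

Reactants and products keep the structures optimised at B3LYP-D3(BJ)/def2-SVP, at whichever level their energy is computed; right-hand side less left-hand side, taken between the separate, relaxed molecules of the two sides: that is either member's reaction energy; only the level changes; the reaction energies stay electronic and in the gas phase; which member has the lower, that is the more negative, reaction energy is said only for differences above 1.0 kcal/mol.

The methyl member has a reaction energy of -50.2 kcal/mol at B3LYP/def2-SVP, the methoxycarbonyl member one of -48.7 kcal/mol, so that the methyl member lies 1.5 kcal/mol lower.

The methyl member's reaction energy at B3LYP-D3(BJ)/def2-SVP amounts to -56.8 kcal/mol, the methoxycarbonyl member's to -56.6 kcal/mol; with a difference of 0.2 kcal/mol no lower member is named.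

Subtracting the methyl member's reaction energy from the methoxycarbonyl member's gives the energy of a formal exchange: the methoxycarbonyl member's reaction forwards, the methyl member's backwards.

From B3LYP/def2-SVP to B3LYP-D3(BJ)/def2-SVP, -6.6 kcal/mol is the shift of the methyl member's reaction energy and -7.9 kcal/mol that of the methoxycarbonyl member's; the difference reads +1.5 kcal/mol at B3LYP/def2-SVP and +0.2 kcal/mol at B3LYP-D3(BJ)/def2-SVP and so changes by 1.3 kcal/mol.

In this class, where 381 pairs of 354 reactions are counted, one reaction energy shifts by 7.8 kcal/mol and a pair's difference by 0.7 kcal/mol (median sizes); in eight pairs out of ten the difference changes by 1.3 kcal/mol at most; a lower member is named at B3LYP/def2-SVP in 302 pairs; at B3LYP-D3(BJ)/def2-SVP that member stays lower in 269, gives way in 2, and the call is too close in 31; this pair is part of that count.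

If the pair is a new one of this class, the difference at B3LYP/def2-SVP serves as the estimate at B3LYP-D3(BJ)/def2-SVP, to within 1.3 kcal/mol eight times out of ten; the ranking is kept in 269 of 302 ranked pairs; for a single reaction energy the median shift is 7.8 kcal/mol, two times the difference's 0.7 kcal/mol or more; whether either level is right in itself, these counts do not say.

For this pair the rule is off by 1.3 kcal/mol, a miss within the 1.3 kcal/mol that covers eight pairs in ten; the methyl member lies lower at B3LYP/def2-SVP, while at B3LYP-D3(BJ)/def2-SVP no lower member can be named.

How often such an estimate holds was counted on some computed cases of the class; for further cases it may hold less often.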